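What could the forecaster see, and what not? It had the two drawn structures, the list of bonds that change, the level and the medium; no number of the calculation was before it. The reactant is `C[C:6](=O)[N:4](N)[C:9]#[CH:1]` and the product is `C[C:6](=O)[CH:1]=[C:9]=[N:4]N`. In the reactant, the carbonyl carbon C6 is bonded to N4, and N4 carries an amino group and the alkyne carbon C9, whose partner C1 bears a hydrogen. In the product, C6 is bonded to C1. Between the two pictures N4-C6 breaks and C6-C1 forms. The four reacting atoms C6, N4, C9 and C1 form a ring at the transition state.

What has to be known to estimate the barrier? The forecaster reasoned that the lone pair on N4 would push electron density through the triple bond toward C1, and it reasoned that C1 would attack C6 like a nucleophile adding to a carbonyl group. The forecaster thought that the carbonyl oxygen would take up the negative charge that develops. It expected a four-centre arrangement with a partly tetrahedral C6 to be costly, and the forecaster judged the barrier from that cost. The forecaster argued that losing the amide conjugation would be paid back by the conjugation in the product, so it expected only a small energy change for the step. The forecaster inferred from that small change that the transition state should be central. The new carbon-carbon contact was expected to be long there, while the forecaster pictured the nitrogen-carbon bond as stretched beyond its amide length but not broken.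

Where do the two distances stand at the saddle point? The calculation gives C6-C1 at 2.25 Å and N4-C6 at 2.10 Å at the transition state. How far has each bond changed there? A convention is needed for that question: the charges are IAO charges and the bond orders are of Wiberg's kind, in the IAO basis, at B3LYP-D3(BJ)/def2-SVP on the data set's geometries. On each bond's share of its change: C6-C1 has made 21% of its change in bond order at the transition state, and N4-C6 has made 78% of its change in bond order. For the pair, the two forming and breaking bonds have made 49% of their change in bond order on average.

How high is the saddle point? A word on conventions is needed here: energies are given in electronic energy at B3LYP-D3/TZVP in the gas phase, unless something else is named, and a barrier is counted from the reactant as the data set optimised it on its own. The saddle point and the energies, at B3LYP-D3/TZVP, come from the RGD1 data set, which assigned the saddle point to this reaction with a trained classifier and reports no path followed from it at a DFT level; ours, on the data set's geometries, are the bond orders and charges, at B3LYP-D3(BJ)/def2-SVP. For the forward direction the calculation gives a barrier in electronic energy at B3LYP-D3/TZVP in the gas phase (above the reactant as the data set optimised it on its own) that comes to 61.1 kcal/mol. For the step as a whole it gives a reaction energy of -12.5 kcal/mol in electronic energy at B3LYP-D3/TZVP in the gas phase (between the molecules of the two sides, each as the data set optimised it on its own). At this level, the step runs further downhill than the small energy change that the forecaster expected. The way back has a reverse barrier of 73.6 kcal/mol in electronic energy at B3LYP-D3/TZVP in the gas phase (above the product as the data set optimised it on its own).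

Now the verdicts, item by item. On the height: the blind forecast of 30.0 kcal/mol for the barrier in electronic energy at B3LYP-D3/TZVP in the gas phase (above the reactant as the data set optimised it on its own) lies 31.1 kcal/mol under the calculated value. On the new carbon-carbon contact: the blind forecast of 2.05 Å for C6-C1 at the transition state is 0.20 Å shorter than the calculated value. On the nitrogen-carbon bond: the forecast of 1.75 Å for N4-C6 is 0.35 Å shorter than the calculated value. On the character of the saddle point: the blind forecast that the transition state would be central holds: this is a central transition state.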